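I start from the drawing: `C[C:4](=O)[C:8](N)=O.C[C:1]1=[CH:7]C1>>C[C:4](=O)[C@@:1]1(C)C[C@H:7]1[C:8](N)=O`. The forecaster thought of one thing on seeing it: a double bond pushing into the bond between two carbonyl carbons. I name the players. Partner A is `C[C:4](=O)[C:8](N)=O`, which bears C4 and C8, and partner B is `C[C:1]1=[CH:7]C1`, which bears C1 and C7. Now I read the atoms. C4 is a ketone carbon and C8 is an amide carbon, and a single bond joins them. C1 carries a methyl group. C7 carries one hydrogen. A double bond joins those two, and a methylene carbon closes a ring of three. On the right the ring of three is still there, with its double bond gone. C4 now hangs on C1 as an acetyl group. C8 now hangs on C7 as an amide group. I write the list of changes down and commit to it. C1-C4 forms. C7-C8 forms. C8-C4 breaks. C1-C7 drops to a single bond.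

What would somebody make of this with only the structures in hand? The forecaster reasoned that a four-center exchange between carbon atoms would be hard by nature. The forecaster argued that overlap in a rectangular arrangement would be poor. A great deal of bonding would have to go before the new bonds were established. Then came what should lower the cost. The double bond in the small ring should be weak, and consuming it should release energy. The forecaster judged that C8-C4 would be weak too, since both carbons would be electron poor and the two carbonyl groups would repel. The forecaster concluded that this help would be mild and that much bonding would have to reorganize at once. From that balance the forecaster guessed a figure for the barrier. For the geometry, the forecaster expected the forming bond C7-C8 to be still long. The forecaster expected the breaking bond C8-C4 to be stretched and still unbroken. The forecaster concluded that such a balance of partly made and partly broken bonds would make the transition state central.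

Now I go to the calculation, one question at a time. I begin with the orbitals, one partner after the other. Partner A comes with the HOMO of partner A at -6.7 eV at B3LYP-D3(BJ)/def2-SVP and the LUMO of partner A at -1.9 eV at B3LYP-D3(BJ)/def2-SVP. Partner B comes with the HOMO of partner B at -6.5 eV at B3LYP-D3(BJ)/def2-SVP and the LUMO of partner B at 0.4 eV at B3LYP-D3(BJ)/def2-SVP. Which pairing of orbitals is the close one? Here the gap from the HOMO of partner A to the LUMO of partner B at B3LYP-D3(BJ)/def2-SVP, 7.2 eV, is larger than the gap from the HOMO of partner B to the LUMO of partner A at B3LYP-D3(BJ)/def2-SVP, 4.7 eV.

Next I ask which way the charge goes. A convention comes in here: by bond order is meant the Wiberg bond order in the IAO basis, by charge the IAO charge, at B3LYP-D3(BJ)/def2-SVP. Partner A has taken up 0.27 e of charge at the transition state, and partner B has given up 0.27 e of charge at the transition state. I check one atom on each side. On partner A the calculation puts a charge of 0.35 e on C4 at the reactant end of the path and a charge of 0.26 e on C4 at the transition state. On partner B it puts a charge of -0.18 e on C7 at the reactant end of the path and a charge of -0.01 e on C7 at the transition state.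

Now the height of the step. Energies are given in electronic energy at M06-2X/def2-TZVP//B3LYP-D3(BJ)/def2-SVP in the gas phase, unless something else is named, and a barrier is counted from the separated molecules. The calculation arrives at a barrier of 49.2 kcal/mol in electronic energy above the separated molecules at M06-2X/def2-TZVP//B3LYP-D3(BJ)/def2-SVP in the gas phase. The blind forecast of 42.0 kcal/mol for the barrier in electronic energy above the separated molecules at M06-2X/def2-TZVP//B3LYP-D3(BJ)/def2-SVP in the gas phase lies 7.2 kcal/mol under the calculated value.

I turn to the saddle point and take the bonds one at a time. The new bond on the CH side of the double bond is my opening question. The product carries a C7-C8 distance of 1.51 Å at the product end of the path. The optimised saddle point shows a C7-C8 distance of 2.26 Å at the transition state. The forecast of 2.15 Å for C7-C8 is 0.11 Å shorter than the calculated value and counts as a hit.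

Then the bond that breaks. Partner A starts out with a C8-C4 distance of 1.55 Å at the reactant end of the path. The saddle point shows a C8-C4 distance of 1.79 Å at the transition state. The forecast of 1.95 Å for C8-C4 is 0.16 Å longer than the calculated value.

One new bond remains. The saddle point shows a C1-C4 distance of 1.65 Å, and the product carries a C1-C4 distance of 1.51 Å at the product end of the path. I set the two new bonds side by side. C1-C4 at the transition state, 1.65 Å, is shorter than C7-C8, 2.26 Å.

Lengths are one measure and bond orders are the other, so I read those as well. The saddle point carries a bond order of 0.72 for C1-C4 at the transition state, a bond order of 0.18 for C7-C8 and a bond order of 0.60 for C8-C4. The old double bond shows a bond order of 1.13 for C1-C7.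

How far has each bond come? C1-C4 has made 72% of its change in bond order. C7-C8 has made 18% of its change in bond order. C8-C4 has made 33% of its change in bond order. Along the path C1-C4 changes before C7-C8. The three forming and breaking bonds have made 41% of their change in bond order on average at the transition state. As for the form of the path, the path runs in one stage. The blind forecast that the transition state would be central holds: this is a central transition state.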